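Reading the reaction as drawn, `[CH:5]#[N+:7][CH2-:9].CC(=O)N(C)[C:1](C)=[CH2:6]>>CC(=O)N(C)[C@@:1]1(C)[CH2:9][N:7]=[CH:5][CH2:6]1`, I look at the groups on the reacting atoms. C1, the inner alkene carbon, carries a methyl group and an amide nitrogen, and that nitrogen bears a methyl group and an acetyl group. C6, the other alkene carbon, is a bare methylene end with two hydrogens. In the ylide, C5 has one hydrogen and a triple bond to N7, and C9 is a methylene carbon; N7 has the formal plus charge and C9 the formal minus. As drawn, from left to right, this step is a 1,3-dipolar cycloaddition of a nitrile ylide to an alkene. The product side is one neutral molecule, and its ring has five members, four carbons and one nitrogen. Two bonds form. C5-C6 joins the hydrogen-bearing end of the ylide to the methylene end of the alkene, and C9-C1 joins the methylene carbon of the ylide to the substituted alkene carbon. C6-C1 drops to a single bond. The carbon-nitrogen triple bond of the ylide is a double bond in the ring, and both formal charges are gone. C1 now holds four different groups and is drawn with one defined configuration. By reaction energy is meant the difference between the separate, relaxed molecules of the two sides; the geometries come from B3LYP-D3(BJ)/def2-SVP and stay the same at both levels; electronic energies in the gas phase are used throughout. This step's reaction energy reads -69.5 kcal/mol at M06-2X/def2-TZVP and -72.9 kcal/mol at ωB97M-V/def2-TZVP; the shift is -3.4 kcal/mol. Within the class, over 262 counted steps, the shift has a median of -3.8 kcal/mol, eight of ten from -4.3 kcal/mol to -3.4 kcal/mol; among those counted, this step lies at the upper end of that span. As to a further step of the class, the estimate of the reaction energy at ωB97M-V/def2-TZVP is the value at M06-2X/def2-TZVP less 3.8 kcal/mol, give or take 0.5 kcal/mol, that span's farthest reach from its median; such a margin covers the move from one level to the other and says nothing of the error left at the second. On this step: -69.5 kcal/mol less 3.8 kcal/mol gives -73.3 kcal/mol; the calculation at ωB97M-V/def2-TZVP has -72.9 kcal/mol, a gap of 0.4 kcal/mol, inside the margin.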